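`[H]/N=[C:7](\C#C)[C:8](=[O:2])[O:9]C`

You asked: how high is the barrier for this ester to lose carbon monoxide, and what does its transition state look like?

On seeing the structures the forecaster thought that C8 would leave as the carbon of carbon monoxide and that O9 would migrate across to C7. Here is the reaction as drawn: `[H]/N=[C:7](\C#C)[C:8](=[O:2])[O:9]C>>[O+:2]#[C-:8].[H]/N=[C:7](\C#C)[O:9]C`. In the reactant, C7 carries the imine nitrogen and the alkynyl group, and C8 is the carbonyl carbon, bonded to O2 and to the methoxy oxygen O9. C7-O9 forms, and C8-C7 and C8-O9 break. What stays behind is `[H]/N=C(\C#C)OC`, beside `[C-]#[O+]`.

The forecaster pictured a three-centre arrangement with O9 bridging C7 and C8. What should such a step cost? The forecaster reasoned that it would be costly, since C8 would have to give up two sigma bonds at once. It argued that carbon monoxide would repay this only once its triple bond was developed. It judged oxygen a reluctant migrating group, since oxygen would have to sacrifice its lone-pair conjugation with the carbonyl to spread over the bridging position. It reasoned that the imine nitrogen and the alkynyl group would give C7 some ability to accept the incoming oxygen. The forecaster concluded that the step would still be demanding.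

For the geometry the forecaster pictured O9 roughly between the two carbons. It expected C8-O9 to be stretched past its normal length without being broken. It expected C7-O9 to be still long. The forecaster concluded that the transition state would be central, since C7-O9 would still be distant from its final length while C8-O9 and C8-C7 would already be disrupted.

Now to the calculation, beginning with the height of the pass. What follows is electronic energy at ωB97M-V/def2-TZVP on geometries from B3LYP-D3(BJ)/def2-SVP in the gas phase wherever nothing else is named, with each barrier counted from the minimum at the reactant end of the path. Keeping the structures of the saddle point and of the minima on both sides as B3LYP-D3(BJ)/def2-SVP gave them, the barrier in electronic energy above the minimum at the reactant end of the path in the gas phase is 70.6 kcal/mol at B3LYP-D3(BJ)/def2-SVP, 71.5 kcal/mol at M06-2X/def2-TZVP and 69.6 kcal/mol at ωB97M-V/def2-TZVP. The blind forecast of 62.0 kcal/mol for the barrier in electronic energy above the minimum at the reactant end of the path at ωB97M-V/def2-TZVP//B3LYP-D3(BJ)/def2-SVP in the gas phase came out 7.6 kcal/mol too low. For the step as a whole the calculation has a reaction energy in electronic energy between the minima at the two ends of the path at ωB97M-V/def2-TZVP//B3LYP-D3(BJ)/def2-SVP in the gas phase that comes to -0.5 kcal/mol.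

Next comes the geometry at the top of the pass, bond by bond, beginning with the bond that forms. The optimised structure has C7-O9 at 1.68 Å at the transition state, set against C7-O9 at 1.35 Å at the product end of the path. The blind forecast of 1.90 Å for C7-O9 at the transition state came out 0.22 Å too long.

Now take the bond from C8 to O9, which breaks. The path opens with C8-O9 at 1.33 Å at the reactant end of the path and comes to C8-O9 at 1.86 Å at the transition state. The forecast of 1.72 Å for C8-O9 came out 0.14 Å too short, which counts as a hit. The carbon-carbon bond that breaks gets its own look, with C8-C7 at 1.53 Å at the reactant end of the path and C8-C7 at 1.63 Å at the transition state.

Bond orders and charges let us follow each change from another side. By bond order is meant the Wiberg bond order in the IAO basis, by charge the IAO charge, at B3LYP-D3(BJ)/def2-SVP. At the saddle point the calculation finds a C7-O9 bond order of 0.52 at the transition state and a C8-O2 bond order of 2.22. The bond order of C8-O9 at the transition state, 0.44, is smaller than that of C8-C7, 0.72.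

Let us go through the charges atom by atom. On C8 the path opens with a charge of 0.51 e on C8 at the reactant end of the path and comes to a charge of 0.40 e on C8 at the transition state. On C7 the pair is a charge of 0.11 e on C7 at the reactant end of the path and a charge of 0.28 e on C7 at the transition state. On O9 it is a charge of -0.31 e on O9 at the reactant end of the path and a charge of -0.39 e on O9 at the transition state.

That leaves your second question, the look of the transition state. Bond by bond, C7-O9 has covered 47% of the way to its product bond order, C8-C7 has covered 21% of the way to its product bond order, and C8-O9 has covered 61% of the way to its product bond order. At the transition state, C7-O9 is further along than C8-C7, and at the transition state, C8-O9 is further along than C8-C7. Along the path C8-O9 changes before C8-C7, and the path runs in one stage. On average the three forming and breaking bonds stand at 43% of their change in bond order at the transition state. The blind forecast that the transition state would be central holds: this is a central transition state.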